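`c1ccc([N+:8](=[CH2:6])[O-:4])cc1.N#CC[CH:7]=[CH2:2]`

A phenyl group sits on N8 of the nitrone, whose methylene end is C6 and whose oxygen is O4, and a cyanomethyl group sits on C7 of the alkene, whose other end, C2, is a terminal methylene: `c1ccc([N+:8](=[CH2:6])[O-:4])cc1.N#CC[CH:7]=[CH2:2]>>N#CC[C@H:7]1[CH2:6][N:8](c2ccccc2)[O:4][CH2:2]1`. As drawn, from left to right, this step is a 1,3-dipolar cycloaddition of a nitrone to an alkene. The left side holds two molecules. The nitrone `[CH2:6]=[N+:8]([O-:4])c1ccccc1` carries a formal positive charge on N8 and a formal negative charge on O4, and a double bond joins N8 to C6. The nitrile `[CH2:2]=[CH:7]CC#N` has its double bond between C7 and C2, and one methylene carbon separates its cyano group from C7. The right side holds one molecule, `N#CC[C@@H:7]1[CH2:2][O:4][N:8](c2ccccc2)[CH2:6]1`, an isoxazolidine, whose five-membered ring takes three atoms from the nitrone, C6, N8 and O4, and two from the alkene, C7 and C2. Two bonds are new on the product side: C6-C7 forms between the methylene end of the nitrone and the substituted carbon of the alkene, and O4-C2 forms between the oxygen and the terminal methylene. C6-N8 drops to a single bond, and C7-C2 drops to a single bond. No connection between two atoms is gone. The product carries neither of the formal charges of the nitrone. C7 is the one stereocentre drawn in the product. Energies, geometries and harmonic frequencies alike come from B3LYP-D3(BJ)/def2-SVP, gas phase; throughout this class two molecules become one; the two reaction energies told here are taken between the separate, relaxed molecules of the two sides, as the product side's energy less the reactant side's. In electronic energy the reaction energy is -37.2 kcal/mol, with zero-point energy -32.3 kcal/mol: this step's correction comes to +4.9 kcal/mol. Every vibration keeps some energy even at absolute zero, its zero-point energy; where two molecules join, part of their translation and rotation turns into new vibrations, which add to the product side's zero-point energy. Whatever the class, over 22,029 computed steps in which two molecules become one, the largest with 28 non-hydrogen atoms, the corrections centre on a median of +4.5 kcal/mol, with four in five between +3.4 kcal/mol and +5.6 kcal/mol; a step of an unknown class can go by this: add 4.5 kcal/mol to its electronic reaction energy, give or take 1.1 kcal/mol. That count is mostly of cycloadditions, though, and a whole class of any kind can lie outside its margin. +4.2 kcal/mol is the median correction of 494 counted steps of this one class; four in five of them lie from +3.6 kcal/mol to +4.7 kcal/mol; the step told here stands over that range. For a further step of the class: add 4.2 kcal/mol to its electronic reaction energy to obtain the one with zero-point energy; margin 0.6 kcal/mol, that range's farthest reach from its median; a margin here is on the correction alone, not on the reaction energy's own accuracy. For this step the coarser estimate is -32.7 kcal/mol, the computed value -32.3 kcal/mol: 0.4 kcal/mol away, inside the coarser rule's margin of 1.1 kcal/mol. By the class's median, -37.2 kcal/mol plus 4.2 kcal/mol, the estimate for this step is -33.0 kcal/mol: a gap of 0.7 kcal/mol to the computed -32.3 kcal/mol, outside the class's margin of 0.6 kcal/mol; on this step the rule by the count of molecules is the closer of the two.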